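Student: What has to happen to the bonds in `CO[C:9]([O:8][CH2:4][C:7](c1ccncc1)=[CH2:6])=[S:1]>>CO[C:9](=[O:8])[S:1][CH2:6][C:7](c1ccncc1)=[CH2:4]`?

Tutor: S1-C6 has to be made and O8-C4 has to be broken. The step drawn here, read from left to right, is a [3,3] rearrangement of an O-allylic thiono compound to the S-allylic thiolo compound, drawn as one step. Start on the left, with `[CH2:6]=[C:7]([CH2:4][O:8][C:9](=[S:1])OC)c1ccncc1`. There the sulfur S1 is a terminal atom, doubly bonded to C9, and the oxygen O8 is the link from C9 to the methylene carbon C4. The other methylene carbon, C6, is the terminal carbon of a carbon-carbon double bond to C7, and S1 has no bond to it. Now read the right side, `[CH2:4]=[C:7]([CH2:6][S:1][C:9](=[O:8])OC)c1ccncc1`. Here S1 is the link from C9 to C6, and O8 is the terminal atom, doubly bonded to C9. C4 has lost its oxygen and is the terminal carbon of the double bond to C7. The new connection at one end of the chain and the lost one at the other end change the bonds between them: C9-O8 rises to a double bond and S1-C9 drops to a single bond, while C4-C7 rises to a double bond and C7-C6 drops to a single bond. At the reacting atoms, C9 carries a methoxy group. C7 carries a pyridine ring, joined through the ring carbon opposite the ring nitrogen.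

The class is one in which one molecule becomes another; a single level serves throughout, B3LYP-D3(BJ)/def2-SVP in the gas phase, for geometries and harmonic frequencies too; both reaction energies are taken between the reactant and the product, each at its lowest located minimum, the reactant side's energy being taken off the product side's; each species counts as an ideal gas at 1 atm, 298.15 K. This step has an electronic reaction energy of -17.9 kcal/mol; in free energy it stands at -18.7 kcal/mol: a correction of -0.8 kcal/mol. The number of molecules stays the same, so translation and nearly all rotation carry over: the entropy term alone comes to -0.2 kcal/mol; the remaining -0.6 kcal/mol of the correction comes from zero-point energy and thermal enthalpy. Leaving the class aside and counting all 14,077 computed steps in which one molecule becomes another, none larger than 26 non-hydrogen atoms, the median of the corrections is 0.0 kcal/mol and four in five fall between -1.7 kcal/mol and +2.8 kcal/mol; without a class to go by, the estimate is the electronic reaction energy itself, give or take 2.8 kcal/mol. -1.0 kcal/mol is the median correction of 344 counted steps of this one class; four in five of them lie from -1.8 kcal/mol to -0.2 kcal/mol; the step told here stands inside that range. To estimate the reaction energy in free energy of a further step of this class, take 1.0 kcal/mol off its electronic reaction energy and allow 0.8 kcal/mol, as far as that range reaches from the median; a margin here is on the correction alone, not on the reaction energy's own accuracy. Here the rule by the count of molecules leaves -17.9 kcal/mol as it stands, and the calculation gives -18.7 kcal/mol: a gap of 0.8 kcal/mol, inside that rule's margin of 2.8 kcal/mol. With the class's median instead, -17.9 kcal/mol less 1.0 kcal/mol makes -18.9 kcal/mol, 0.2 kcal/mol away from the computed -18.7 kcal/mol, inside the class's margin of 0.8 kcal/mol; here the class's rule comes nearer.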